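`Clc1ccc([CH:6]=[N+:3]=[N-:7])cc1.FC(F)(F)[C:4]#[C:9]C(F)(F)F`

The question is what happens to the barrier of this addition when the group on C6 of the diazo partner is 4-chlorophenyl in one reaction and methyl in the other, with the same alkyne in both.

The 4-chlorophenyl reaction is drawn as `Clc1ccc([CH:6]=[N+:3]=[N-:7])cc1.FC(F)(F)[C:4]#[C:9]C(F)(F)F>>FC(F)(F)[C:4]1=[C:9](C(F)(F)F)[N:7]=[N:3][C@@H:6]1c1ccc(Cl)cc1` and the methyl reaction as `C[CH:6]=[N+:3]=[N-:7].FC(F)(F)[C:4]#[C:9]C(F)(F)F>>C[C@@H:6]1[N:3]=[N:7][C:9](C(F)(F)F)=[C:4]1C(F)(F)F`. In both, C6 is the diazo carbon. It carries one hydrogen and the varied group, directly on an atom that gains a bond. The neighbour of C6 is N3, the central nitrogen, and N7 is the terminal nitrogen. The alkyne carbons C4 and C9 each carry one trifluoromethyl group. The new bonds C6-C4 and N7-C9 form, and a ring of five atoms closes, made of C6, N3, N7, C9 and C4. C6-N3 drops to a single bond, and C4-C9 drops from a triple to a double bond.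

The forecaster reasoned that the filled orbital of the dipole would reach into the empty orbital of the alkyne, and that whatever lifted that orbital or eased the bending of the dipole would lower the barrier. The methyl group was thought to push electron density onto C6 and to lift the filled orbital. The forecaster argued that the 4-chlorophenyl group would be conjugated with the diazo unit and would give up part of that conjugation in the bending of C6. The forecaster judged that the para chlorine would temper the nucleophilicity of C6. The forecaster concluded that the methyl member would have the lower barrier, and it guessed a size for the gap.

Unless the sentence names something else, read every energy as electronic energy at ωB97M-V/def2-TZVP on geometries from B3LYP-D3(BJ)/def2-SVP in the gas phase and every barrier as measured from the separated molecules. On the order of the two members, the blind forecast that the methyl member would have the lower barrier holds: the barrier in electronic energy above the separated molecules at ωB97M-V/def2-TZVP//B3LYP-D3(BJ)/def2-SVP in the gas phase for the 4-chlorophenyl member, 5.6 kcal/mol, is higher than that for the methyl member, 2.8 kcal/mol. The blind forecast of 2.0 kcal/mol for the gap by which the methyl member would lie below the other, both barriers taken in electronic energy above the separated molecules at ωB97M-V/def2-TZVP//B3LYP-D3(BJ)/def2-SVP in the gas phase, came out 0.8 kcal/mol too small, which counts as a hit. In the calculation, the barrier in electronic energy above the separated molecules at ωB97M-V/def2-TZVP//B3LYP-D3(BJ)/def2-SVP in the gas phase of the 4-chlorophenyl member lies 2.8 kcal/mol above that of the methyl member.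

Next come the two transition states. Bond orders are Wiberg bond orders in the IAO basis, at B3LYP-D3(BJ)/def2-SVP. The varied group stands on C6. The bonds to ask about are C6-C4, at that carbon, and then N7-C9. The two members are about the same in the mean share of their change in bond order that the two forming bonds have made, the share of its change in bond order that C6-C4 has made and the share of its change in bond order that N7-C9 has made, all at the transition state. As to the place on the path, the transition state is early in both members. The 4-chlorophenyl member shows a synchronicity of 0.88 at the transition state of the 4-chlorophenyl member, and the methyl member has a synchronicity of 0.83 at the transition state of the methyl member.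

The step ends in the ring products, `FC(F)(F)C1=C(C(F)(F)F)[C@@H](c2ccc(Cl)cc2)N=N1` and `C[C@@H]1N=NC(C(F)(F)F)=C1C(F)(F)F`. At that end of the path, the reaction energy in electronic energy between the separate, relaxed molecules of the two sides at ωB97M-V/def2-TZVP//B3LYP-D3(BJ)/def2-SVP in the gas phase for the 4-chlorophenyl member, -59.3 kcal/mol, is higher than that for the methyl member, -66.1 kcal/mol. Finally, the barrier in electronic energy above the separated molecules at B3LYP-D3(BJ)/def2-SVP in the gas phase for the methyl member, -0.4 kcal/mol, is lower than that for the 4-chlorophenyl member, 2.2 kcal/mol.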